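On the left of `Cl[C:3]1=[C:4](Cc2ccccc2)[C@@H:6]2CC[C@H:8]1[C:1]2=[O:9]>>[O+:9]#[C-:1].Cl[C:3]1=[CH:8]CC[CH:6]=[C:4]1Cc1ccccc1`, the carbonyl carbon C1 stands between C6 and C8, two ring carbons that each carry one hydrogen, and its oxygen is O9. The step drawn here, read from left to right, is a cheletropic loss of carbon monoxide from a cyclic ketone to a diene.

The ketone `[O:9]=[C:1]1[C@H:6]2CC[C@@H:8]1[C:3](Cl)=[C:4]2Cc1ccccc1` is bicyclic and holds a six-membered carbocycle. Within that ring, two methylene groups link C6 to C8 along one path, and C3 and C4 link them along the other, while C1 forms a one-atom bridge between C6 and C8. C3 and C4 are joined by the one carbon-carbon double bond of the ketone. C3 is bonded to C8 and carries a chlorine atom. C4 is bonded to C6 and carries a benzyl group, whose methylene carbon joins the phenyl ring to C4.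

Two molecules stand on the right. One is carbon monoxide, `[C-:1]#[O+:9]`, made up of C1 and O9. C1-O9, a double bond in the ketone, is drawn as a triple bond here, with a formal negative charge on C1 and a formal positive charge on O9. The other is the diene `ClC1=CCCC=C1Cc1ccccc1`, which has a six-membered ring with two carbon-carbon double bonds.

Two bonds break, C8-C1 and C6-C1, and no bond joins atoms that were apart on the left. C8-C3 rises to a double bond, C4-C6 rises to a double bond, and C3-C4 drops to a single bond. C6 and C8, each bonded to three carbons in the ketone, are each bonded to two carbons in the diene.

The energies are electronic, in the gas phase; reaction energies are differences between the separate, relaxed molecules of the two sides; one set of geometries, optimised at B3LYP-D3(BJ)/def2-SVP, serves both levels. For this step the calculation gives a reaction energy of 12.7 kcal/mol at B3LYP-D3(BJ)/def2-SVP and of 7.0 kcal/mol at B3LYP-D3(BJ)/def2-TZVP, a shift of -5.7 kcal/mol. In this class, with 454 steps counted, the same change of level shifts the reaction energy by -6.3 kcal/mol in the median, by -6.9 kcal/mol to -5.6 kcal/mol in eight of ten; this step is among those counted and lies inside that span. For a further step in this class, its reaction energy at B3LYP-D3(BJ)/def2-SVP less 6.3 kcal/mol stands for the one at B3LYP-D3(BJ)/def2-TZVP, usually to within 0.7 kcal/mol, that span's farthest reach from its median; the margin is on the shift between the two levels alone, not on how accurate either level is. Worked on this step, 12.7 kcal/mol less 6.3 kcal/mol makes 6.4 kcal/mol; the value computed at B3LYP-D3(BJ)/def2-TZVP is 7.0 kcal/mol; the two values lie 0.6 kcal/mol apart, inside the margin.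

How often such an estimate holds was counted on some computed cases of the class; for further cases it may hold less often.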